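Two new bonds have to be made in `CO[C:7]([CH:2]=[CH2:4])=[CH2:1].C1CC[C:8](=[S:9])C1>>CO[C:7]1=[CH:2][CH2:4][S:9][C:8]2(CCCC2)[CH2:1]1`: C1-C8 and C4-S9. No bond is broken outright. C8-S9, C1-C7 and C2-C4 each drop to a single bond, and C7-C2 rises to a double bond. The product carries a six-membered ring of C1, C7, C2, C4, S9 and C8. The methoxy group stays on C7, and C8 keeps its place in the five-membered ring of `S=C1CCCC1`. As drawn, from left to right, this step is a hetero-Diels-Alder reaction of a diene with a thiocarbonyl compound.

The saddle point and the minima on both sides were optimised at B3LYP-D3(BJ)/def2-SVP in gas phase, and every other level is a single point on those geometries. Unless the sentence names something else, read every energy as electronic energy at B3LYP-D3(BJ)/def2-SVP in the gas phase and every barrier as measured from the separated molecules. How high is the barrier of this one saddle point at each of the five other levels, and how far does each number stand from the value at the level of the geometry?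

The shifts come first. The opening pair of levels shares one basis set. For the first of the pair, going from B3LYP-D3(BJ)/def2-SVP to B3LYP/6-31G(d)//B3LYP-D3(BJ)/def2-SVP, in electronic energy in the gas phase, raises the barrier, counted from the separated molecules, by 10.6 kcal/mol. For its partner, going from B3LYP-D3(BJ)/def2-SVP to B3LYP-D3(BJ)/6-31G(d)//B3LYP-D3(BJ)/def2-SVP, in electronic energy in the gas phase, moves the barrier, counted from the separated molecules, by 0.4 kcal/mol: the two values count as about the same. The other three levels share a second basis set. A change of basis set alone comes next: going from B3LYP-D3(BJ)/def2-SVP to B3LYP-D3(BJ)/def2-TZVP//B3LYP-D3(BJ)/def2-SVP, in electronic energy in the gas phase, raises the barrier, counted from the separated molecules, by 3.4 kcal/mol. With another functional on that second basis set, going from B3LYP-D3(BJ)/def2-SVP to PBE0-D3(BJ)/def2-TZVP//B3LYP-D3(BJ)/def2-SVP, in electronic energy in the gas phase, raises the barrier, counted from the separated molecules, by 2.1 kcal/mol. The remaining level completes the series: going from B3LYP-D3(BJ)/def2-SVP to ωB97X-D/def2-TZVP//B3LYP-D3(BJ)/def2-SVP, in electronic energy in the gas phase, raises the barrier, counted from the separated molecules, by 8.5 kcal/mol.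

Now the barriers themselves, in the same order of levels: on the geometries optimised at B3LYP-D3(BJ)/def2-SVP, the saddle point's and those of the minima on both sides, the barrier in electronic energy above the separated molecules in the gas phase comes to 10.4 kcal/mol at B3LYP-D3(BJ)/def2-SVP, 21.0 kcal/mol at B3LYP/6-31G(d), 10.0 kcal/mol at B3LYP-D3(BJ)/6-31G(d), 13.8 kcal/mol at B3LYP-D3(BJ)/def2-TZVP, 12.5 kcal/mol at PBE0-D3(BJ)/def2-TZVP and 18.9 kcal/mol at ωB97X-D/def2-TZVP.

What does the whole step come to, from the two reactants to the ring in `COC1=CCSC2(CCCC2)C1`? The step has a -37.6 kcal/mol reaction energy between the separate, relaxed molecules of the two sides, in electronic energy at B3LYP-D3(BJ)/def2-SVP in the gas phase. The opening pair of levels gives a -26.1 kcal/mol reaction energy between the separate, relaxed molecules of the two sides, in electronic energy at B3LYP/6-31G(d)//B3LYP-D3(BJ)/def2-SVP in the gas phase and a -36.4 kcal/mol reaction energy between the separate, relaxed molecules of the two sides, in electronic energy at B3LYP-D3(BJ)/6-31G(d)//B3LYP-D3(BJ)/def2-SVP in the gas phase. With the change of basis set alone, the calculation arrives at a -31.5 kcal/mol reaction energy between the separate, relaxed molecules of the two sides, in electronic energy at B3LYP-D3(BJ)/def2-TZVP//B3LYP-D3(BJ)/def2-SVP in the gas phase. The remaining two levels give a -42.1 kcal/mol reaction energy between the separate, relaxed molecules of the two sides, in electronic energy at PBE0-D3(BJ)/def2-TZVP//B3LYP-D3(BJ)/def2-SVP in the gas phase and a -37.3 kcal/mol reaction energy between the separate, relaxed molecules of the two sides, in electronic energy at ωB97X-D/def2-TZVP//B3LYP-D3(BJ)/def2-SVP in the gas phase.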